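The forecaster's first thought on seeing the structures, as we read it here at the board, is that nothing in them would help. Let us draw what is given. The reactants are `C[C:6]#[N:2]` and `CC(O)[CH:3]([CH3:9])[CH3:1]`, the products `C[C:6](=[NH:2])[CH3:1]` and `CC(O)[CH:3]=[CH2:9]`. Between the two drawings C1-C6 forms and N2-H9 forms, while C3-C1 breaks and C9-H9 breaks. The six reacting atoms close a ring of six at the saddle point.

Now the reasoning toward the barrier. The forecaster reasoned that the breaking carbon-carbon bond is an ordinary saturated one with no substituent to weaken it. It reasoned that the hydroxyl-bearing carbon could offer the new double bond no conjugation. The forecaster judged the nitrile carbon a weak electrophile toward a neutral methyl group, and it thought a migrating methyl carbon a poor bridging atom, so it expected the methyl transfer to be costly. From all this a very high barrier was expected.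

On the look of the saddle point, the forecaster argued from a count of bonds that the products should lie somewhat above the reactants. It expected a transition state shifted toward the product side. The hydrogen would then sit roughly between its two partners, with its old bond to carbon clearly stretched. The new carbon-carbon contact should remain long, because the forecaster thought that such bonding develops late in transfers of this kind.

Bond orders (Wiberg, IAO basis) and IAO charges are ours, at B3LYP-D3(BJ)/def2-SVP on the geometries of the RGD1 data set. The saddle point and the energies are that set's own: electronic energies at B3LYP-D3/TZVP in the gas phase, each side as the set optimised it, each molecule on its own. The set assigned the saddle point to this reaction with a trained classifier, and it reports no path followed from it at a DFT level.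

We take the geometry of the ring to begin with. For the new carbon-carbon bond the optimised saddle point has C1-C6 measuring 1.98 Å at the transition state, with a C1-C6 bond order of 0.52. On that distance: the forecast of 2.10 Å for C1-C6 is 0.12 Å longer than the calculated value and counts as a hit. The bond that gives up the methyl group shows C3-C1 measuring 2.35 Å. Next we look at the hydrogen, where the computed structure has C9-H9 measuring 1.19 Å and N2-H9 measuring 1.58 Å. The forecast of 1.45 Å for C9-H9 is 0.26 Å longer than the calculated value.

How far has each bond come at this one picture? For the two bonds at the methyl carbon, C1-C6 stands at 51% of its change in bond order, and C3-C1 stands at 60% of its change in bond order. For the two bonds at the hydrogen, C9-H9 stands at 31% of its change in bond order, and N2-H9 stands at 26% of its change in bond order. Setting the two breaking bonds side by side, at the transition state, C3-C1 is further along than C9-H9. Over the whole ring, on average the four forming and breaking bonds stand at 42% of their change in bond order at the transition state. As to where the saddle point stands between the two sides, the blind forecast that the transition state would be late does not hold: the transition state is central.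

That leaves the energies, which we write at the bottom of the board. The data set assigns this step a 19.0 kcal/mol reaction energy. For the way back we have a 79.5 kcal/mol reverse barrier above the separate products. In the forward direction the calculation gives a 98.6 kcal/mol barrier above the separate reactants. Concerning this height, the blind forecast of 75.0 kcal/mol for the barrier lies 23.6 kcal/mol under the calculated value.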